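`[BH3-:8][NH3+:5].FC(F)(F)[C:1](c1ccco1)=[O:4]`

How do two hydrogens of this amine borane get onto the carbonyl group of the ketone, and what does the path look like on the way?

Let us take it slowly, beginning with the bonds. Two bonds have to form, H5-O4 and H8-C1, and two have to break, H5-N5 and B8-H8. Here is the reaction as drawn, with labels on the reacting atoms: `[BH3-:8][NH3+:5].FC(F)(F)[C:1](c1ccco1)=[O:4]>>[BH2:8][NH2:5].FC(F)(F)[C@@H:1](c1ccco1)[OH:4]`. As drawn, from left to right, this step is a transfer of two hydrogens from an amine borane to a carbonyl group.

Now read the two structures on the left atom by atom. In the amine borane, N5 is joined to B8, H5 stands on N5 and H8 stands on B8. In the ketone, C1 carries the trifluoromethyl group and a furan ring, and it is double-bonded to O4. On the right, the former H5 stands on O4 and the former H8 stands on C1, and C1-O4 drops to a single bond. So one hydrogen travels from nitrogen to oxygen, and the other travels from boron to carbon.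

That much the drawing tells us. The rest has to come from the calculation, so here are its terms. What follows is electronic energy at B3LYP-D3(BJ)/def2-SVP in the gas phase wherever nothing else is named, with each barrier counted from the complex of the two partners. Charges are IAO charges and bond orders are Wiberg bond orders in the IAO basis.

Where does the transition state lie? The transition state lies at 43% of the stretch of the path in which the bonds change. Keep your eye on H5 and H8 and on the bonds that they make and break: at 43% of the stretch of the path in which the bonds change the electronic energy at B3LYP-D3(BJ)/def2-SVP in the gas phase is 9.0 kcal/mol above the complex of the two partners, with H5-O4 at 1.40 Å (bond order 0.27), H8-C1 at 1.42 Å (0.39), H5-N5 at 1.13 Å (0.63), B8-H8 at 1.37 Å (0.51). The climb comes out as a barrier of 9.0 kcal/mol in electronic energy above the complex of the two partners at B3LYP-D3(BJ)/def2-SVP in the gas phase. Right beside it stands a barrier of 11.1 kcal/mol in electronic energy above the complex of the two partners at ωB97M-V/def2-TZVP//B3LYP-D3(BJ)/def2-SVP in the gas phase.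

How far have the bond changes come at the transition state? Judged by how far the bond changes have come at the transition state, 36% on average (under 40% early, over 60% late), the transition state is early; the per cent of the stretch says where it lies on the way, which is another measure.

Take H5 next: do H5-O4 and H5-N5 change together, or one after the other? Along the path H5-O4 and H5-N5 change together. H5-O4 is half changed at 50% of the stretch of the path in which the bonds change, and H5-N5 is half changed at 50% of that stretch.

And which of B8-H8 and H5-N5 has come further at the transition state? At the transition state, B8-H8 is further along than H5-N5. And between H8-C1 and H5-N5? H8-C1 is further along than H5-N5 at the transition state. Along the path the bonds change in one stage.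

Then turn to O4 and C1, the atoms that receive the hydrogens: at 95% of the stretch of the path in which the bonds change the electronic energy at B3LYP-D3(BJ)/def2-SVP in the gas phase is 10.9 kcal/mol below the complex of the two partners, with H5-O4 at 0.98 Å (bond order 0.79), H8-C1 at 1.11 Å (0.83), H5-N5 at 1.90 Å (0.08), B8-H8 at 1.85 Å (0.07). At 95% of that stretch the path is not yet at its end: the energy there lies 7.3 kcal/mol above the minimum at the product end of the path. The calculation gives a reaction energy in electronic energy between the minima at the two ends of the path at B3LYP-D3(BJ)/def2-SVP in the gas phase that comes to -18.2 kcal/mol.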